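The bonds to be made and broken stand under their atom labels in `c1coc(C[C:7]#[CH:9])n1.C[S:4][OH:1]>>C[S@@:4]([C:7](Cc1ncco1)=[CH2:9])=[O:1]`. As drawn, from left to right, this step is a syn addition of a sulfenic acid to an alkyne over five centres, giving the vinyl sulfoxide. Two bonds form, C7-S4 at the inner alkyne carbon and C9-H1 at the terminal one, and O1-H1 breaks, so H1 passes from O1 to C9. The alkyne `[CH:9]#[C:7]Cc1ncco1` carries one hydrogen on C9, and on C7 a methylene group that joins it to the carbon between nitrogen and oxygen in a five-membered oxazole ring. The sulfenic acid `C[S:4][OH:1]` is the methyl compound: S4 bears a methyl group and O1, and O1 bears H1. C9-C7, a triple bond in the alkyne, is a double bond in the vinyl sulfoxide `[CH2:9]=[C:7](Cc1ncco1)[S@:4](C)=[O:1]`, where C9 is a methylene end with two hydrogens and C7 bears S4 and the methylene link to the ring. S4 there bears the methyl group, C7 and O1; the sulfur-oxygen bond is drawn single in the acid and double in the sulfoxide, and the sulfur is drawn with a defined configuration. Nothing was optimised in a solvent model: the gas-phase geometries are kept, and the energy in such a model is computed on them as they are; every barrier is taken from the separated molecules; the level is B3LYP-D3(BJ)/def2-SVP throughout, and the kind of energy is electronic. This step's barrier is 3.9 kcal/mol in the gas phase and 7.6 kcal/mol in a conductor-like polarizable continuum model of acetonitrile, a shift of +3.7 kcal/mol with the change of medium. With 338 steps of this class counted, the shift of the barrier has +3.0 kcal/mol as its median and +2.3 kcal/mol to +3.7 kcal/mol as the span of eight in ten; this step, itself counted, lies at the upper edge of that span. Where a further step of this class comes in, the class's rule gives that step's barrier in the conductor-like model of acetonitrile as the one in the gas phase plus 3.0 kcal/mol, the margin being 0.7 kcal/mol (so far does the span reach from its median); the margin takes up the spread of the shift: how near a continuum model comes to a real solvent is another matter. On the present step 3.9 kcal/mol plus 3.0 kcal/mol comes out at 6.9 kcal/mol; computed in the conductor-like model of acetonitrile, the barrier is 7.6 kcal/mol, so that 0.7 kcal/mol lies between the two, inside the margin; without the 3.0 kcal/mol of the rule the gap is 3.7 kcal/mol.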